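`Clc1cccc([N:6]=[N+:7]=[N-:5])c1.N#C[C:3](C#N)=[CH2:4]`

We have two new bonds to make on this board, N6-C4 and N5-C3. Let us write the reaction down and look at it for a moment: `Clc1cccc([N:6]=[N+:7]=[N-:5])c1.N#C[C:3](C#N)=[CH2:4]>>N#C[C:3]1(C#N)[N:5]=[N:7][N:6](c2cccc(Cl)c2)[CH2:4]1`. As drawn, from left to right, this step is a 1,3-dipolar cycloaddition of an azide to an alkene.

Now we read the drawing slowly, atom by atom. The azide chain runs N6, N7, N5. N6 is the nitrogen attached to the benzene ring, which also carries a chlorine atom in the meta position. N7 is the middle nitrogen with the formal positive charge, and N5 is the terminal nitrogen with the formal negative charge. The alkene has one carbon-carbon double bond, C4-C3. C3 bears two cyano groups, and C4 is a methylene end. The labels pair the atoms up: N6 goes to the methylene end C4, and N5 goes to C3, the carbon with the cyano groups. The azide chain and the alkene thus close up into a ring. The product as drawn holds a five-membered ring of three nitrogens and two carbons. The benzene ring stays on N6, and both cyano groups stay on C3. C4-C3 drops to a single bond, and so does N6-N7. C3 ends up with four neighbours: C4, N5 and the two cyano carbons.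

We want places and heights along the path, and we settle our terms for them. What follows is electronic energy at B3LYP-D3(BJ)/def2-SVP in the gas phase wherever nothing else is named, with each barrier counted from the complex of the two partners. By bond order is meant the Wiberg bond order in the IAO basis. The path has a single stage.

Where does the transition state lie? The transition state comes at 47% of the stretch of the path in which the bonds change. For N6-C4 and N5-C3 we look to the transition state, where the point at 47% of the stretch of the path in which the bonds change has an electronic energy at B3LYP-D3(BJ)/def2-SVP in the gas phase of 17.3 kcal/mol above the complex of the two partners, with 1.92 Å for N6-C4 (bond order 0.47), 2.38 Å for N5-C3 (0.24).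

How high is the barrier there? The calculation gives a 17.3 kcal/mol barrier above the complex of the two partners, in electronic energy at B3LYP-D3(BJ)/def2-SVP in the gas phase. Beside it stands a 20.4 kcal/mol barrier above the complex of the two partners, in electronic energy at ωB97M-V/def2-TZVP//B3LYP-D3(BJ)/def2-SVP in the gas phase.

How far have N6-C4 and N5-C3 come in bond order at the transition state? At the transition state the two forming bonds stand, on average, at 37% of their change in bond order; under 40% counts as early and over 60% as late, so it is early; the per cent of the stretch measures something else, the place on the way.

We walk on along the path with N6-C4 and N5-C3 in view, and the point at 77% of the stretch of the path in which the bonds change has an electronic energy at B3LYP-D3(BJ)/def2-SVP in the gas phase of 5.6 kcal/mol above the complex of the two partners, with 1.56 Å for N6-C4 (bond order 0.87), 2.03 Å for N5-C3 (0.57). At 77% of that stretch the path is not yet at its end: the energy there lies 15.8 kcal/mol above the minimum at the product end of the path. The step comes out with a -10.2 kcal/mol reaction energy between the minima at the two ends of the path, in electronic energy at B3LYP-D3(BJ)/def2-SVP in the gas phase.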